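Here is the reaction I am stuck on, `C[C:8](C)=[NH:2].C/[N:9]=[CH:1]/[NH2:5]>>[H]/[N:5]=[CH:1]/[N:9](C)[NH:2][CH:8](C)C`: what actually happens in it, and how high is its barrier?

Let us begin with the drawing itself. On the left, C8 carries two methyl groups and a double bond to N2, and N2 holds one hydrogen. In the other molecule, N9 carries one methyl group and a double bond to C1. C1 holds one hydrogen and a single bond to N5, and N5 holds two hydrogens, one of which is H5.

Now compare the two sides atom by atom. On the right, N9 is bonded to N2 and the former H5 is bonded to C8, so two bonds form, N9-N2 and H5-C8, and one breaks, N5-H5. C1-N9 drops to a single bond, C8-N2 drops to a single bond, and N5-C1 rises to a double bond. The methyl groups on C8 and N9 stay in place. The six atoms H5, C8, N2, N9, C1 and N5 make up the ring that the reacting atoms form at the transition state. What the drawing leaves open is where along the path these changes stand and how high the climb goes.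

Two conventions hold for every number from here on. What follows is electronic energy at B3LYP-D3(BJ)/def2-SVP in the gas phase wherever nothing else is named, with each barrier counted from the complex of the two partners. Charges are IAO charges and bond orders are Wiberg bond orders in the IAO basis.

Watch the three bonds H5-C8, N9-N2 and N5-H5 along the way. 1% into the stretch of the path in which the bonds change, the electronic energy at B3LYP-D3(BJ)/def2-SVP in the gas phase stands at 26.9 kcal/mol above the complex of the two partners; H5-C8 is 2.01 Å long (bond order 0.03), N9-N2 is 2.15 Å long (0.10), N5-H5 is 1.02 Å long (0.88).

Where does the transition state lie on this path? The transition state lies at 33% of the stretch of the path in which the bonds change. Judged by how far the bond changes have come, the transition state is central.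

What do H5-C8, N9-N2 and N5-H5 look like at that spot? 33% into the stretch of the path in which the bonds change, the electronic energy at B3LYP-D3(BJ)/def2-SVP in the gas phase stands at 57.2 kcal/mol above the complex of the two partners; H5-C8 is 1.29 Å long (bond order 0.49), N9-N2 is 1.90 Å long (0.54), N5-H5 is 1.38 Å long (0.39).

How do N9-N2 and H5-C8 compare there? At the transition state, N9-N2 and H5-C8 are about equally far along.

How high is the barrier you asked about? Your answer is a barrier in electronic energy above the complex of the two partners at B3LYP-D3(BJ)/def2-SVP in the gas phase that comes to 57.2 kcal/mol. Beside it stands a barrier in electronic energy above the complex of the two partners at ωB97M-V/def2-TZVP//B3LYP-D3(BJ)/def2-SVP in the gas phase that comes to 64.8 kcal/mol. The path has a single stage.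

Now go on past the transition state and look at H5-C8, N9-N2 and N5-H5 once more. 99% into the stretch of the path in which the bonds change, the electronic energy at B3LYP-D3(BJ)/def2-SVP in the gas phase stands at 25.5 kcal/mol above the complex of the two partners; H5-C8 is 1.10 Å long (bond order 0.86), N9-N2 is 1.43 Å long (0.99), N5-H5 is 1.86 Å long (0.06). The point at 99% of that stretch is not the path's end: its energy stands 15.9 kcal/mol above the minimum at the product end of the path. For the whole step, the calculation finds a reaction energy in electronic energy between the minima at the two ends of the path at B3LYP-D3(BJ)/def2-SVP in the gas phase that comes to 9.6 kcal/mol.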